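`C[C:1]1(C)[CH:6]=[CH:9][CH:3]=[CH:5][S:7]1>>C[C:1](C)=[CH:6]/[CH:9]=[CH:3]\[CH:5]=[S:7]`

`C[C:1]1(C)[S:7][CH:5]=[CH:3][CH:9]=[C:6]1C1CC1>>C[C:1](C)=[C:6](C1CC1)/[CH:9]=[CH:3]\[CH:5]=[S:7]`

The two reactions drawn here belong to one class: read from left to right, each is a six-electron ring opening of a 2H-thiopyran, in which the bond from sulfur to the saturated ring carbon breaks, to an open-chain thiocarbonyl compound with a cis middle double bond.

Both reactants share one skeleton: a six-membered ring of one sulfur and five carbons, holding two carbon-carbon double bonds. The ring runs S7, C1, C6, C9, C3, C5 and closes through the bond from C5 to S7. C1 is the saturated ring carbon and bears two methyl groups; C6-C9 and C3-C5 are drawn as the double bonds. In both reactions S7-C1 breaks, and no bond forms between atoms that were unbonded in the reactant. S7-C5, C1-C6 and C9-C3 each rise to a double bond; C6-C9 and C3-C5 each drop to a single bond. The two members differ at C6 alone. The hydrogen member carries a hydrogen atom there, and the cyclopropyl member carries a cyclopropyl group, attached through one of its ring carbons. C6 is bonded to C1, one end of the breaking bond, so the group stands next to a reacting atom. Each product is an open chain with the thiocarbonyl unit C5-S7 at one end and the dimethyl-bearing C1 at the other; C9-C3 is its cis middle double bond.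

The barriers are given in electronic energy, in the gas phase; the geometries come from B3LYP-D3(BJ)/def2-SVP for both levels; the zero of both barriers is the reactant at its lowest located minimum; no lower barrier is named where the two lie within 1.0 kcal/mol.

At M06-2X/def2-TZVP the barrier is 29.6 kcal/mol for the hydrogen member and 31.0 kcal/mol for the cyclopropyl member; the hydrogen member's is the lower by 1.4 kcal/mol.

At ωB97M-V/def2-TZVP, the hydrogen member has a barrier of 30.9 kcal/mol and the cyclopropyl member one of 32.1 kcal/mol, a gap of 1.2 kcal/mol with the hydrogen member as the lower.

The hydrogen member's barrier moves by +1.3 kcal/mol from M06-2X/def2-TZVP to ωB97M-V/def2-TZVP, the cyclopropyl member's by +1.1 kcal/mol; taken as the cyclopropyl member's barrier less the hydrogen member's, the gap is +1.4 kcal/mol at M06-2X/def2-TZVP and +1.2 kcal/mol at ωB97M-V/def2-TZVP, a move of 0.2 kcal/mol.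

With 263 pairs of 242 reactions of this class counted, barriers move by 1.2 kcal/mol in the median, gaps by 0.2 kcal/mol, each taken without its sign; in eight of ten pairs the gap moves by 0.4 kcal/mol at most; where the gap is called at M06-2X/def2-TZVP, in 154 pairs, the order holds at ωB97M-V/def2-TZVP in 148, turns in none and is too close to call in 6; this pair is among those counted.

Should a further pair of this class come up, the gap at M06-2X/def2-TZVP stands for the gap at ωB97M-V/def2-TZVP, give or take 0.4 kcal/mol in eight cases of ten; against a gap's 0.2 kcal/mol, a barrier's own median move is 1.2 kcal/mol: twice as much or more; these numbers are on the change of level alone, not on how true either level is.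

This pair's gap moves by 0.2 kcal/mol, within the allowance of 0.4 kcal/mol; and the order stands: the lower barrier is the hydrogen member's at M06-2X/def2-TZVP and at ωB97M-V/def2-TZVP.

How often such an estimate holds was counted on some computed cases of the class; for further cases it may hold less often.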